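Notes to self on one step: `FC(F)[C:8]#[N+:9][S-:2].CCO[CH:6]=[C:5](C)C>>CCO[C@@H:6]1[S:2][N:9]=[C:8](C(F)F)[C:5]1(C)C`.

Seeing the two molecules, the forecaster judged that an electronic match would decide how the new bonds develop. The forecaster reasoned that the ethoxy oxygen would push electron density onto C5, which would make that carbon the nucleophilic end of the alkene. It reasoned that the difluoromethyl group would pull density away from C8 and that C8 would be the electrophilic end of the other molecule. The strongest orbital interaction should then run between C5 and C8. The forecaster expected the two methyl groups on C5 to push the barrier up somewhat. They should also keep C8-C5 from getting very short at the transition state. Sulfur was expected to form long bonds in any case, and the forecaster concluded that S2-C6 would stay stretched at that point. The forecaster thought a well-polarized pairing like this should keep the barrier in check. It also expected an early transition state.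

As drawn, from left to right, this step is a 1,3-dipolar cycloaddition of a nitrile sulfide to an alkene.

Partner A is `FC(F)[C:8]#[N+:9][S-:2]`, which bears S2, C8 and N9, and partner B is `CCO[CH:6]=[C:5](C)C`, which bears C5 and C6.

Now the drawing, atom by atom, for when I come back to this. In partner A, C8 carries the difluoromethyl group and a triple bond to N9, and N9 is bonded to S2. N9 bears the formal positive charge and S2 the formal negative one. In partner B, C6 carries the ethoxy group and a hydrogen, C5 carries two methyl groups, and a double bond joins C5 and C6. The drawn product holds a five-membered ring. Two bonds form, C8-C5 and S2-C6. In the product C8 and N9 are joined by a double bond, and C5-C6 drops to a single bond.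

What does the path look like? The path has a single stage, and its transition state has a single imaginary frequency of 257i cm-1.

Take the carbon-carbon contact. The path ends with C8-C5 measuring 1.53 Å at the product end of the path. Back on the saddle, the optimised structure has C8-C5 measuring 2.24 Å at the transition state. The forecast of 2.20 Å for C8-C5 is 0.04 Å shorter than the calculated value and counts as a hit.

The sulfur-carbon contact gets the same treatment. The product end of the path has S2-C6 measuring 1.88 Å at the product end of the path, and the optimised saddle has S2-C6 measuring 3.15 Å at the transition state. The forecast of 2.60 Å for S2-C6 is 0.55 Å shorter than the calculated value.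

A word on conventions before going on: the bond orders are of Wiberg's kind, in the IAO basis and the charges are IAO charges, at B3LYP-D3(BJ)/def2-SVP.

How far have the two new bonds come? The calculation has a bond order of 0.28 for C8-C5 at the transition state and a bond order of 0.15 for S2-C6. In terms of progress, C8-C5 has covered 29% of the way to its product bond order, and S2-C6 has covered 16% of the way to its product bond order. On average the two forming bonds stand at 22% of their change in bond order. The blind forecast that the transition state would be early holds: the saddle point is early.

The two bonds of the old framework stand at a bond order of 2.15 for C8-N9 at the transition state and a bond order of 1.50 for C5-C6. Back to the motion over the saddle: C8-C5 makes up 88% of the stretching of the two forming bonds in the imaginary mode, and S2-C6 makes up 12% of the stretching of the two forming bonds in the imaginary mode.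

Then the electrons. Between the two molecules, partner B has given up 0.20 e of charge at the transition state, and partner A has taken up 0.20 e of charge at the transition state. One atom worth noting down is C6: the path starts with a charge of 0.02 e on C6 at the reactant end of the path and reaches a charge of 0.09 e on C6 at the transition state.

Energies now: barriers are counted from the separated molecules; unless something else is named they are given in electronic energy, in the gas phase, at ωB97M-V/def2-TZVP//B3LYP-D3(BJ)/def2-SVP.

The orbitals come in pairs across the two partners. On one side stand the HOMO of partner B at -5.6 eV at B3LYP-D3(BJ)/def2-SVP and the LUMO of partner A at -1.5 eV at B3LYP-D3(BJ)/def2-SVP. On the other stand the HOMO of partner A at -6.7 eV at B3LYP-D3(BJ)/def2-SVP and the LUMO of partner B at 1.0 eV at B3LYP-D3(BJ)/def2-SVP. The gap from the HOMO of partner B to the LUMO of partner A at B3LYP-D3(BJ)/def2-SVP, 4.2 eV, is smaller than the gap from the HOMO of partner A to the LUMO of partner B at B3LYP-D3(BJ)/def2-SVP, 7.6 eV.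

What does it cost to bend the partners into shape? The electronic distortion energy of partner B at B3LYP-D3(BJ)/def2-SVP in the gas phase, 7.0 kcal/mol, is smaller than that of partner A, 12.2 kcal/mol. Once distorted, the two partners meet with an electronic interaction energy of -21.4 kcal/mol between the two distorted partners at the transition state at B3LYP-D3(BJ)/def2-SVP in the gas phase.

Across the whole step the calculation has a reaction energy in electronic energy between the separate, relaxed molecules of the two sides at ωB97M-V/def2-TZVP//B3LYP-D3(BJ)/def2-SVP in the gas phase that comes to -59.6 kcal/mol.

That leaves the climb itself, and the step has to clear a barrier in electronic energy above the separated molecules at ωB97M-V/def2-TZVP//B3LYP-D3(BJ)/def2-SVP in the gas phase that comes to 5.3 kcal/mol. The blind forecast of 15.0 kcal/mol for the barrier in electronic energy above the separated molecules at ωB97M-V/def2-TZVP//B3LYP-D3(BJ)/def2-SVP in the gas phase lies 9.7 kcal/mol over the calculated value.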